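`[CoH:1]<-1(<-[CH:3](=[CH2:4]1)CC(C)(C)/C=C1/C(CC[C@H]1C(=C)C)=O)(<-[C-]#[O+])(<-[C-]#[O+])<-[P:5](C)(C)C`

My organic partner is a chain, and its terminal alkene C3-C4 sits side-on on Co1. A carbon with two methyl groups stands in that chain. At its far end I see a cyclopentanone ring with an exocyclic alkene and an isopropenyl group.

`[CoH:1]<-1(<-[CH:3](=[CH2:4]1)CC(C)(C)/C=C1/C(CC[C@H]1C(=C)C)=O)(<-[C-]#[O+])(<-[C-]#[O+])<-[P:5](C)(C)C>>[Co:1](<-[P:5](C)(C)C)(<-[C-]#[O+])([C@@H:3]([CH3:4])CC(C)(/C=C1\[C@H](C(=C)C)CCC1=O)C)<-[C-]#[O+]`

At the start Co1 holds trimethylphosphine and two carbon monoxide ligands. H1 is bonded to Co1 as well. In the end drawing C3 is an alkyl carbon on Co1, and C4 has become a methyl group. The phosphine and both carbon monoxide ligands stay on Co1 there. The step is a hydride shift from cobalt to the end carbon of a bound alkene. C4-H1 forms, and Co1-H1 and Co1-C4 pass into an agostic contact. A neural network potential named OrbMol v2 supplied coordinates and energies; OrbMol v2 approximates ωB97M-V/def2-TZVPD, and a small network taught at that level on like steps corrected energies and geometries alike.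

The drawing leaves me several questions. Which spin state carries the step? The complex was computed as a singlet throughout. How do the ligands sit around the metal? One arrangement of the ligands was computed. At the start P5 stands opposite H1 on Co1, and at the end it stands beside H1. Can the other alkenes or the ketone react instead? No other reactive group of the molecule was examined. Only this one step of the cycle was computed. How does the alkene lie as H1 travels? At the start the alkene lies across the line from Co1 to H1, and at the transition state it is still partly turned. Does the metal let go of the new methyl group? Though it is not drawn, at the end H1 and C4 are still held by Co1, an agostic contact.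

Now I walk through the three points. How far along is the hydrogen at the saddle? C4-H1 runs from 1.63 Å in the transition structure to 1.17 Å in the second minimum. Co1-H1 passes from 1.46 Å through 1.49 Å in the transition state to 1.73 Å. What happens to the carbons on the metal? Co1-C4 comes to 2.10 Å at the saddle point, against 2.05 Å in the first minimum and 2.19 Å in the second minimum. Co1-C3 is 2.07 Å at the saddle point and 1.96 Å in the second minimum. What becomes of the alkene itself? C3-C4 passes from 1.40 Å in the first minimum to 1.41 Å in the transition structure and to 1.50 Å in the second minimum. What do the angles around the moving hydrogen give? The angle C3-Co1-H1 measures 87° at the saddle, and at the saddle point the angle Co1-H1-C4 comes to 85°.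

What does the climb cost? Counting starts at the starting form, in gas-phase electronic energy. I read a saddle point 9.9 kcal/mol above the start. The path was traced from one starting conformer. Is the end form downhill? The end lies 3.0 kcal/mol above the start. The second minimum has a barrier of 6.9 kcal/mol for the way back. Is a correction still missing from these energies? Zero-point energy is missing from the electronic energies, while a hydrogen moves in this step. Which carbon ends on cobalt was set by the drawing and not found by the calculation.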